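`C1CO[B:9]([CH2:3][CH:5]=[CH2:4])O1.N#CC[C:7](CC#N)=[O:8]`

I begin with the ring of six reacting atoms: B9, C3, C5, C4, C7, O8. Walking round it, B9 is bonded to C3, C3 to C5, and C5 to C4. C7 is bonded to O8. Two links are still open, C4 to C7 and O8 to B9.

Here is the step as drawn: `C1CO[B:9]([CH2:3][CH:5]=[CH2:4])O1.N#CC[C:7](CC#N)=[O:8]>>N#CC[C:7](CC#N)([CH2:4][CH:5]=[CH2:3])[O:8][B:9]1OCCO1`. The step drawn here, read from left to right, is an allylboration of a ketone with two like groups, in which the allyl group passes to the carbonyl carbon over a ring of six as boron passes to oxygen, giving a boron alkoxide.

I read the left side. B9 stands in a five-membered ring with two oxygen atoms and two carbon atoms, and it carries C3. C4-C5 is drawn double. C3 and C4 are both methylene groups. O8-C7 is drawn double as well. C7 carries two methylene groups, each with a cyano group.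

Now the right side. C7 is bonded to O8, to C4 and to those two methylene groups. O8 is bonded to B9, and B9 keeps its five-membered ring. C3 is now a methylene end, double-bonded to C5.

So two bonds form: C4-C7 and B9-O8. One breaks: C3-B9. C4-C5 drops to a single bond. C5-C3 rises to a double bond. O8-C7 drops to a single bond. I commit to that map.

Two conventions come next. By bond order is meant the Wiberg bond order in the IAO basis. Unless something else is named, an energy here is an electronic energy at B3LYP-D3(BJ)/def2-SVP in the gas phase, and a barrier is counted from the complex of the two partners.

I start at the reactant end of the path. B9-O8, C4-C7 and C3-B9 are the bonds to watch. At 2% of the stretch of the path in which the bonds change the electronic energy at B3LYP-D3(BJ)/def2-SVP in the gas phase is 9.4 kcal/mol above the complex of the two partners, with C4-C7 at 3.00 Å (bond order 0.02), B9-O8 at 2.24 Å (0.14), C3-B9 at 1.60 Å (0.93).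

Which moves sooner, B9-O8 or C3-B9? Along the path B9-O8 changes before C3-B9. Along the path the bonds change in one stage.

Where does the transition state lie? The transition state lies at 56% of the stretch of the path in which the bonds change. The ring of six reacting atoms is a boat there. At that saddle point I check C4-C7, B9-O8 and C3-B9 again. At 56% of the stretch of the path in which the bonds change the electronic energy at B3LYP-D3(BJ)/def2-SVP in the gas phase is 19.8 kcal/mol above the complex of the two partners, with C4-C7 at 2.31 Å (bond order 0.29), B9-O8 at 1.57 Å (0.67), C3-B9 at 1.74 Å (0.69).

The calculation gives a 19.8 kcal/mol barrier in electronic energy above the complex of the two partners at B3LYP-D3(BJ)/def2-SVP in the gas phase. The same saddle point carries a 23.1 kcal/mol barrier in electronic energy above the complex of the two partners at ωB97M-V/def2-TZVP//B3LYP-D3(BJ)/def2-SVP in the gas phase.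

How far have the bond changes come at that saddle point? Judged by how far the bond changes have come, the transition state is early.

Which has come further there, B9-O8 or C4-C7? At the transition state, B9-O8 is further along than C4-C7.

And B9-O8 against C3-B9? At the transition state, B9-O8 is further along than C3-B9.

The point at 56% of the stretch of the path in which the bonds change is not the path's end: its energy stands 51.5 kcal/mol above the minimum at the product end of the path. The step carries a -31.7 kcal/mol reaction energy in electronic energy between the minima at the two ends of the path at B3LYP-D3(BJ)/def2-SVP in the gas phase.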